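`Cl[C:1]([CH:5]=[C:7]=[O:6])=[O:10].Cl[C:3]#[CH:4]>>Cl[c:1]1[cH:5][c:7](=[O:6])[cH:4][c:3](Cl)[o:10]1`

`Cl[C:1]([CH:5]=[C:7]=[O:6])=[O:10].FC(F)(F)[C:3]#[CH:4]>>FC(F)(F)[c:3]1[o:10][c:1](Cl)[cH:5][c:7](=[O:6])[cH:4]1`

As drawn, from left to right, either reaction is a [4+2] cycloaddition of an alpha-oxoketene with an alkyne to a 4H-pyran-4-one.

The single change between the two structures lies on the alkyne: the chloro member has a chlorine atom on C3, and the trifluoromethyl member has a trifluoromethyl group on C3. In both alkynes, C3 is triply bonded to C4, which carries a hydrogen atom. The second reactant is the same alpha-oxoketene in both members. Its ketene carbon C7 is double-bonded to O6 and to C5; C5 carries a hydrogen atom and is singly bonded to C1, and C1 bears a chlorine atom and is double-bonded to O10. In both reactions, two new bonds form: O10-C3 and C7-C4. The varied group therefore stands directly on a reacting atom, C3, which gains the bond to O10. As drawn, no bond breaks and no atom leaves. O10-C1 drops to a single bond, C1-C5 rises to a double bond, C5-C7 drops to a single bond, and the triple bond C3-C4 becomes a double bond. Each product is a six-membered ring containing one oxygen atom. In both products, O10 lies between C1 and C3, C1 keeps its chlorine atom, and C7 is the carbonyl carbon opposite O10. C3 bears chlorine in the chloro member's product and the trifluoromethyl group in the trifluoromethyl member's product.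

The kind of energy and the medium stay the same throughout: electronic energy, in the gas phase; each structure is the one optimised at B3LYP-D3(BJ)/def2-SVP, whatever the level of its energy; two barriers that lie 1.0 kcal/mol or less apart count as too close to call; the two barriers have one kind of zero: the separated molecules. At B3LYP-D3(BJ)/def2-SVP the calculation gives 16.2 kcal/mol for the chloro member and 18.9 kcal/mol for the trifluoromethyl member: the chloro member has the lower one, by 2.7 kcal/mol. At ωB97M-V/def2-TZVP, the chloro member has a barrier of 24.0 kcal/mol and the trifluoromethyl member one of 26.4 kcal/mol: the chloro member has the lower one, by 2.4 kcal/mol. Set against B3LYP-D3(BJ)/def2-SVP, ωB97M-V/def2-TZVP moves the chloro member's barrier by +7.8 kcal/mol and the trifluoromethyl member's by +7.5 kcal/mol; the gap, the trifluoromethyl member's barrier less the chloro member's, goes from +2.7 kcal/mol to +2.4 kcal/mol: a move of 0.3 kcal/mol. Among 299 counted pairs that 216 reactions of the class form, the median size of a barrier's move is 7.6 kcal/mol, that of a gap's move 0.5 kcal/mol; 0.9 kcal/mol or less holds for eight of ten gaps; 196 of the pairs have a gap that is called at B3LYP-D3(BJ)/def2-SVP: at ωB97M-V/def2-TZVP the order is kept in 168 of these, turned round in none and too close to call in 28; the count holds this pair too. Should a further pair of this class come up, what the gap is at B3LYP-D3(BJ)/def2-SVP serves as the estimate at ωB97M-V/def2-TZVP, and 0.9 kcal/mol is what eight of ten keep within; the barriers themselves move at least twice as far: 7.6 kcal/mol in the median against 0.5 kcal/mol; what is counted is how the change of level carries through a pair, not the error of either level. This pair's own move of the gap, 0.3 kcal/mol, lies within the 0.9 kcal/mol of eight in ten; and the order stands: the lower barrier is the chloro member's at B3LYP-D3(BJ)/def2-SVP and at ωB97M-V/def2-TZVP.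

How often such an estimate holds was counted on some computed cases of the class; for further cases it may hold less often.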